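How much does the barrier of this step depend on the level of theory, if the structures stay the same?

Let us start with the groups, which can be read straight off the drawing: `COc1cccc([C:9]2=[CH:5][C:2](=O)[C@@H:4]2C)c1>>COc1cccc(/[C:9]([CH:5]=[C:2]=O)=[CH:4]/C)c1`. On the left stands a four-membered ring of C9, C5, C2 and C4. C9 carries the benzene ring with its methoxy group, and C5 carries one hydrogen. C2 is the carbonyl carbon, and C4 carries the methyl group and one hydrogen. C2 and C4 are joined by a single bond, and that bond sits next to the carbonyl group. On the right the ring is open: C2-C4 breaks. C2-C5 rises to a double bond, C5-C9 drops to a single bond, and C9-C4 rises to a double bond.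

The step drawn here, read from left to right, is an electrocyclic ring opening of a cyclobutenone to a vinylketene.

The saddle point and the minima on both sides of it were optimised at B3LYP-D3(BJ)/def2-SVP in the gas phase. Every other level is a single point on those geometries. What does each of these levels do to the barrier, and how high is the barrier at each one? Barriers are counted from the reactant at its lowest located minimum; unless something else is named they are given in electronic energy, in the gas phase, at B3LYP-D3(BJ)/def2-SVP.

For the dispersion term alone, at B3LYP-D3(BJ)/def2-SVP, in electronic energy, the D3(BJ) dispersion term moves the barrier, counted from the reactant at its lowest located minimum, by 0.4 kcal/mol, which counts as about the same. With a change of basis set, going from B3LYP-D3(BJ)/def2-SVP to B3LYP-D3(BJ)/6-31G(d)//B3LYP-D3(BJ)/def2-SVP, in electronic energy in the gas phase, moves the barrier, counted from the reactant at its lowest located minimum, by 0.1 kcal/mol, which counts as about the same. The next level has both its functional and its basis set changed, and going from B3LYP-D3(BJ)/def2-SVP to PBE0-D3(BJ)/def2-TZVP//B3LYP-D3(BJ)/def2-SVP, in electronic energy in the gas phase, raises the barrier, counted from the reactant at its lowest located minimum, by 1.6 kcal/mol. Both are changed again for the level after that, and going from B3LYP-D3(BJ)/def2-SVP to ωB97M-V/def2-TZVP//B3LYP-D3(BJ)/def2-SVP, in electronic energy in the gas phase, raises the barrier, counted from the reactant at its lowest located minimum, by 2.9 kcal/mol. Finally, with the basis set of the geometry's own level back in place, going from B3LYP-D3(BJ)/def2-SVP to ωB97X-D/def2-SVP//B3LYP-D3(BJ)/def2-SVP, in electronic energy in the gas phase, raises the barrier, counted from the reactant at its lowest located minimum, by 5.2 kcal/mol.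

And the barriers themselves? Taken in the same sequence, level after level on the same structures (the saddle point and the minima on both sides, from B3LYP-D3(BJ)/def2-SVP), the barrier in electronic energy above the reactant at its lowest located minimum in the gas phase reads 28.9 kcal/mol at B3LYP-D3(BJ)/def2-SVP, 29.3 kcal/mol at B3LYP/def2-SVP, 29.0 kcal/mol at B3LYP-D3(BJ)/6-31G(d), 30.5 kcal/mol at PBE0-D3(BJ)/def2-TZVP, 31.8 kcal/mol at ωB97M-V/def2-TZVP and 34.1 kcal/mol at ωB97X-D/def2-SVP.

Now the two minima at the ends of the path, again in the same sequence of levels. The calculation arrives at a reaction energy of 0.2 kcal/mol in electronic energy between the reactant and the product, each at its lowest located minimum at B3LYP-D3(BJ)/def2-SVP in the gas phase and at a reaction energy of 1.2 kcal/mol in electronic energy between the reactant and the product, each at its lowest located minimum at B3LYP/def2-SVP//B3LYP-D3(BJ)/def2-SVP in the gas phase. Next come a reaction energy of 1.5 kcal/mol in electronic energy between the reactant and the product, each at its lowest located minimum at B3LYP-D3(BJ)/6-31G(d)//B3LYP-D3(BJ)/def2-SVP in the gas phase and a reaction energy of 3.0 kcal/mol in electronic energy between the reactant and the product, each at its lowest located minimum at PBE0-D3(BJ)/def2-TZVP//B3LYP-D3(BJ)/def2-SVP in the gas phase. The remaining two levels yield a reaction energy of 1.7 kcal/mol in electronic energy between the reactant and the product, each at its lowest located minimum at ωB97M-V/def2-TZVP//B3LYP-D3(BJ)/def2-SVP in the gas phase and a reaction energy of 4.7 kcal/mol in electronic energy between the reactant and the product, each at its lowest located minimum at ωB97X-D/def2-SVP//B3LYP-D3(BJ)/def2-SVP in the gas phase.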